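Question: for the cycloaddition `Cl/[CH:9]=[CH:3]/[CH:6]=[CH2:5].NC(=O)[CH:8]=[CH2:4]>>NC(=O)[C@H:8]1[CH2:5][CH:6]=[CH:3][C@@H:9](Cl)[CH2:4]1`, how high is the barrier, and how does that number depend on the level at which it is evaluated?

Two new bonds have to be made, C5-C8 and C9-C4, and no bond of the drawn structures is broken outright. The diene `Cl/[CH:9]=[CH:3]/[CH:6]=[CH2:5]` carries its chlorine on C9, one end of the four-carbon chain that runs C9, C3, C6, C5. The alkene `NC(=O)[CH:8]=[CH2:4]` carries the amide group on C8, and C4 is its methylene end. C5 is the methylene end of the diene and it joins the amide-bearing C8; the chlorine-bearing C9 joins C4. Within the diene, C5-C6 drops to a single bond, C3-C9 drops to a single bond, and C6-C3 rises to a double bond. In the alkene, C8-C4 drops to a single bond. The product `NC(=O)[C@H:8]1[CH2:5][CH:6]=[CH:3][C@@H:9](Cl)[CH2:4]1` is a cyclohexene with two stereocentres, C8 and C9, separated by the methylene C4.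

At the saddle point the reacting atoms form a ring of six atoms; the diene is s-cis and the approach is endo.

What does the climb to this saddle point cost, and what is released on the way to the product? For the energies a convention is needed: the level is B3LYP-D3(BJ)/def2-SVP in the gas phase and the energies are given in electronic energy, unless something else is named; a barrier is counted from the separated molecules. The geometry's own level yields a barrier of 11.4 kcal/mol in electronic energy above the separated molecules at B3LYP-D3(BJ)/def2-SVP in the gas phase. For the whole step the same level has a reaction energy in electronic energy between the separate, relaxed molecules of the two sides at B3LYP-D3(BJ)/def2-SVP in the gas phase that comes to -46.9 kcal/mol.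

The saddle point and the minima on both sides were optimised once only, and every other level is a single point on those structures. What does each of them make of the same step?

Start with the change of basis set alone. The calculation finds a barrier of 11.4 kcal/mol in electronic energy above the separated molecules at B3LYP-D3(BJ)/6-31G(d)//B3LYP-D3(BJ)/def2-SVP in the gas phase. As for the shift, in electronic energy in the gas phase, the change from B3LYP-D3(BJ)/def2-SVP to B3LYP-D3(BJ)/6-31G(d)//B3LYP-D3(BJ)/def2-SVP moves the barrier, counted from the separated molecules, by 0.1 kcal/mol, which counts as about the same. The matching value for the whole step is a reaction energy in electronic energy between the separate, relaxed molecules of the two sides at B3LYP-D3(BJ)/6-31G(d)//B3LYP-D3(BJ)/def2-SVP in the gas phase that comes to -46.3 kcal/mol.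

Next comes the level of that basis set whose name lacks the dispersion term. Here the result is a barrier of 21.7 kcal/mol in electronic energy above the separated molecules at B3LYP/6-31G(d)//B3LYP-D3(BJ)/def2-SVP in the gas phase. Against the geometry's own level, in electronic energy in the gas phase, the change from B3LYP-D3(BJ)/def2-SVP to B3LYP/6-31G(d)//B3LYP-D3(BJ)/def2-SVP raises the barrier, counted from the separated molecules, by 10.3 kcal/mol. Beside it stands a reaction energy in electronic energy between the separate, relaxed molecules of the two sides at B3LYP/6-31G(d)//B3LYP-D3(BJ)/def2-SVP in the gas phase that comes to -36.8 kcal/mol.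

Then another functional in the original basis set. This single point has a barrier of 9.7 kcal/mol in electronic energy above the separated molecules at PBE0-D3(BJ)/def2-SVP//B3LYP-D3(BJ)/def2-SVP in the gas phase. In electronic energy in the gas phase, the change from B3LYP-D3(BJ)/def2-SVP to PBE0-D3(BJ)/def2-SVP//B3LYP-D3(BJ)/def2-SVP lowers the barrier, counted from the separated molecules, by 1.7 kcal/mol. With it goes a reaction energy in electronic energy between the separate, relaxed molecules of the two sides at PBE0-D3(BJ)/def2-SVP//B3LYP-D3(BJ)/def2-SVP in the gas phase that comes to -56.4 kcal/mol.

The remaining level differs in functional and in basis set. It comes out with a barrier of 17.8 kcal/mol in electronic energy above the separated molecules at ωB97M-V/def2-TZVP//B3LYP-D3(BJ)/def2-SVP in the gas phase. For the whole step it has a reaction energy in electronic energy between the separate, relaxed molecules of the two sides at ωB97M-V/def2-TZVP//B3LYP-D3(BJ)/def2-SVP in the gas phase that comes to -45.8 kcal/mol. In electronic energy in the gas phase, the change from B3LYP-D3(BJ)/def2-SVP to ωB97M-V/def2-TZVP//B3LYP-D3(BJ)/def2-SVP raises the barrier, counted from the separated molecules, by 6.5 kcal/mol.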